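Which bonds change in `[BH3-:6][NH3+:5].C/[N:9]=[CH:3]/CC(F)F>>[BH2:6][NH2:5].C[NH:9][CH2:3]CC(F)F`, and what does the calculation give for its barrier?

H5-N9 and H6-C3 have to form, while H5-N5 and B6-H6 have to break. As drawn, from left to right, this step is a transfer of two hydrogens from an amine borane to an imine. The amine borane `[BH3-:6][NH3+:5]` has B6 and N5 joined by one bond, with three hydrogens on each atom, among them H6 on B6 and H5 on N5; B6 carries the formal negative charge and N5 the formal positive one. The imine `C/[N:9]=[CH:3]/CC(F)F` has a methyl group on N9, while C3 bears one hydrogen and a methylene that leads to a difluoromethyl group. C3-N9 drops to a single bond. In the new amine `C[NH:9][CH2:3]CC(F)F`, N9 bears the former H5 and C3 bears the former H6. The other product, `[BH2:6][NH2:5]`, has two hydrogens on each of B6 and N5, and its formal charges are gone.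

Barriers from the separated molecules, in electronic energy, in the gas phase, on geometries optimised at B3LYP-D3(BJ)/def2-SVP. 10.3 kcal/mol at B3LYP/def2-SVP, 3.4 kcal/mol at B3LYP-D3(BJ)/def2-SVP: this step's barrier moves by -6.9 kcal/mol between the two. Over 73 steps of the class, computed alike, that change has a median of -7.4 kcal/mol; its middle eight tenths run from -8.2 kcal/mol to -6.1 kcal/mol: this step lies inside that span. For a next step computed alike expect the barrier at B3LYP-D3(BJ)/def2-SVP within 1.3 kcal/mol of its barrier at B3LYP/def2-SVP plus the class's median: in the class itself that held for eight of ten or more of the steps. Taken as it is, this step's barrier at B3LYP/def2-SVP misses the one at B3LYP-D3(BJ)/def2-SVP by 6.9 kcal/mol; the class's median added gives a sum of 2.9 kcal/mol, 0.5 kcal/mol away: within the allowance. The 73 steps counted include this step. On the same geometries the more reliable ωB97M-V/def2-TZVP gives this step a barrier of 12.2 kcal/mol.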